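Bonds to account for in `COc1ccc([C:9]2=[CH:7][C@@H:11]3[O:1][C:10](=O)[C@@:8]2(F)[CH:4]=[CH:3]3)cc1>>O=[C:10]=[O:1].COc1ccc(-[c:9]2[c:8](F)[cH:4][cH:3][cH:11][cH:7]2)cc1`: C8-C10 breaks and C11-O1 breaks, and no two atoms that start apart end up joined. Now the reactant, one neutral molecule. A carbon ring runs C8, C9, C7, C11, C3, C4 and back to C8, with double bonds between C9 and C7 and between C4 and C3. C8 and C11, opposite each other in that ring, are also tied by a two-atom link: C10 sits on C8, O1 sits on C11, and C10 and O1 are bonded to each other. That link is an ester group, with C10 also carrying the carbonyl oxygen. C8 has no hydrogen and bears fluorine. C9, next door, bears a benzene ring with a methoxy group para to the attachment. C7, C11, C3 and C4 each bear one hydrogen. Breaking the two bonds releases C10 with both its oxygens as carbon dioxide, where O1-C10 rises to a double bond. The remaining carbon ring is a new benzene ring, and the organic product is a biaryl: beyond its ring bonds, C8 now bears just fluorine and C11 just hydrogen.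

The numbers of 30 reactions of our own computing, each, as drawn, a retro-Diels-Alder loss of carbon dioxide from the bicyclic adduct of a 2-pyrone and an alkyne, stand together on a card (a summary in numbers, counted over reactions of one class) of this reaction's class; these reactions all start from the adduct of a 2-pyrone with one group at position 3, and a terminal alkyne; in all they have 16 to 22 non-hydrogen atoms. A barrier counts from the minimum at the reactant end of the path; all energies are electronic, at ωB97M-V/def2-TZVP//B3LYP-D3(BJ)/def2-SVP in the gas phase. On the card the middle eight tenths of the barriers run from 17.3 kcal/mol to 20.0 kcal/mol, around a median of 18.9 kcal/mol. Tried on its own members, each left out in turn, the median of the others misses the calculated barrier by 0.7 kcal/mol on the mean; 97% of these estimates lie within two kcal/mol. Made without this reaction, the estimate is 18.9 kcal/mol. Computed, this reaction's barrier comes to 16.9 kcal/mol. Held against the range that eight in ten of the card's barriers fill, this barrier lies under its lower end. The estimate missed by 2.0 kcal/mol, too high; that is larger than the card's mean error of 0.7 kcal/mol. At the saddle point, for C8-C10 the card's middle eight tenths run from 1.76 Å to 1.84 Å, the card's estimate is 1.79 Å, the calculated length 1.73 Å; for C11-O1 the card's middle eight tenths run from 1.86 Å to 1.92 Å, the card's estimate is 1.90 Å, the calculated length 1.92 Å.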